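Note to self, reading the drawing: in `O=[C:3]1[CH2:1][CH2:8][C@@H:5]1c1ncco1` the carbonyl carbon C3 has C5 on one side and the methylene carbon C1 on the other. An oxazole ring sits on C5, attached through its carbon between nitrogen and oxygen; C5 also bears one hydrogen and is a drawn stereocentre. C1 and C8 are methylene carbons, with hydrogens as their only substituents. The whole step: `O=[C:3]1[CH2:1][CH2:8][C@@H:5]1c1ncco1>>O=[C:3]=[CH:5]c1ncco1.[CH2:1]=[CH2:8]`. The step drawn here, read from left to right, is a [2+2] cycloreversion of a cyclobutanone to a ketene and an alkene.

The left side is one molecule, a cyclobutanone with an oxazole substituent. Its carbocycle has four atoms. The right side is two molecules: the ketene `O=[C:3]=[CH:5]c1ncco1`, which carries the oxazole ring, and ethene `[CH2:1]=[CH2:8]`. Two bonds break: C5-C8 and C1-C3. The product side joins no pair of atoms that were apart in the reactant. C5-C3 rises to a double bond in the ketene, and C8-C1 rises to a double bond in ethene. C5 is a stereocentre on the left side only. In the ketene, C3 has two double bonds, one to oxygen and one to C5.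

One set of geometries, optimised at B3LYP-D3(BJ)/def2-SVP, serves both levels; electronic energies in the gas phase are used throughout; by reaction energy is meant the difference between the separate, relaxed molecules of the two sides. At B3LYP-D3(BJ)/def2-SVP this step's reaction energy is 27.4 kcal/mol; at B3LYP-D3(BJ)/def2-TZVP it is 21.0 kcal/mol, a shift of -6.4 kcal/mol. Among the 53 steps counted for this class, the shift has its median at -6.6 kcal/mol; -7.3 kcal/mol to -6.1 kcal/mol holds eight of ten; among those counted, this step lies inside that span. As to a further step of the class, the estimate of the reaction energy at B3LYP-D3(BJ)/def2-TZVP is the value at B3LYP-D3(BJ)/def2-SVP less 6.6 kcal/mol, usually to within 0.7 kcal/mol, that span's farthest reach from its median; the margin tells how well the one level can stand in for the other in this class, not how accurate either is. This step by the rule: 27.4 kcal/mol less 6.6 kcal/mol comes to 20.8 kcal/mol; the value computed at B3LYP-D3(BJ)/def2-TZVP is 21.0 kcal/mol; the difference, 0.2 kcal/mol, is inside the margin.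

How often such an estimate holds was counted on some computed cases of the class; for further cases it may hold less often.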